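The bond to break in `CCC(=O)[C:4]1=[CH:7][CH:6]=[CH:1][S:9][C:2]1(C)C>>CCC(=O)[C:4](/[CH:7]=[CH:6]\[CH:1]=[S:9])=[C:2](C)C` is S9-C2, and the bonds to make are second bonds between atoms already joined. The step drawn here, read from left to right, is a six-electron ring opening of a 2H-thiopyran, in which the bond from sulfur to the saturated ring carbon breaks, to an open-chain thiocarbonyl compound with a cis middle double bond. The reactant is a six-membered ring of S9, C1, C6, C7, C4 and C2. Sulfur is the one ring atom that is not carbon, and it is bonded to C1 and C2. C2 is the saturated ring carbon: beside its bonds to S9 and C4 it bears two methyl groups. C4 carries a propanoyl group, joined through its carbonyl carbon. C7, C6 and C1 each bear one hydrogen. The ring has two double bonds, C4-C7 and C6-C1, linked through the single bond C7-C6. In the step, S9-C2 breaks. C2-C4 rises to a double bond, C4-C7 drops to a single bond, C7-C6 rises to a double bond, C6-C1 drops to a single bond, and S9-C1 rises to a double bond. In the open chain, S9 is a terminal sulfur bound to C1 alone, and C2 is now a doubly bonded carbon with its two methyl groups. Both barriers count from the reactant at its lowest located minimum, at B3LYP-D3(BJ)/def2-SVP, with geometries and harmonic frequencies of that level, as an ideal gas at 298.15 K and 1 atm; in this class one molecule passes through the saddle point. Zero-point energy, thermal enthalpy and entropy all change on the way up; the first two changes, and minus the temperature times the third, make the electronic barrier a free energy of activation. In electronic energy the barrier is 24.3 kcal/mol, in free energy 22.8 kcal/mol: this step's correction comes to -1.5 kcal/mol. One molecule keeps its translation and nearly all its rotation: the entropy term alone comes to -0.3 kcal/mol. 53 steps counted for the class: a median correction of -1.6 kcal/mol, four in five between -2.2 kcal/mol and -1.4 kcal/mol; this step's correction lies inside that range. The rule to carry over: electronic barrier less 1.6 kcal/mol gives the barrier in free energy, within 0.6 kcal/mol for at least four in five counted steps. Checked on this step itself: 22.7 kcal/mol from the rule, 22.8 kcal/mol from the calculation, a distance of 0.1 kcal/mol, inside the margin.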